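A: Read the two reactants as drawn, `N[CH:7](C[CH:1]=[O:2])[OH:4]` and `NC[CH:7](C[CH:1]=[O:2])[OH:4]`. C7 bears a hydroxyl group, O4 with H4, and the hydrogen H7. One methylene group separates C7 from the aldehyde carbon C1, which is double-bonded to O2.

B: And the products are `NC(=O)CCO` and `NCC(=O)CCO`. Which bonds differ between the two sides?

A: C7-H7 breaks and C1-H7 forms. O4-H4 breaks and O2-H4 forms. C7-O4 rises to a double bond, and C1-O2 drops to a single bond. The reacting atoms form a ring of six at the saddle point.

B: What is changed between the members?

A: Only the group on C7, an atom that gives up a bond. In the amino member the nitrogen is bonded to C7 itself. In the aminomethyl member a methylene group stands between nitrogen and C7.

B: What would one expect from that alone?

A: The forecaster reasoned that C7 becomes short of electrons as H7 departs as a hydride. It thought that a nitrogen lone pair on that very carbon could feed density into C7 and into the growing carbonyl. The forecaster argued that the amide product is stabilised by this lone pair, while the ketone product should have nothing like it. A share of that stabilisation was expected to be felt at the transition state of the amino member. The remote nitrogen, the forecaster judged, could not conjugate with C7. It therefore expected a clearly easier step for the amino member.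

B: Then the energies. Under which convention?

A: For everything below, the level is B3LYP-D3/TZVP in the gas phase and the energies are given in electronic energy, unless something else is named; a barrier is counted from the reactant as the data set optimised it on its own. The energies are the RGD1 data set's own, at B3LYP-D3/TZVP; the set assigned each saddle point to its reaction with a trained classifier and reports no path followed from any of them at a DFT level; bond orders and charges are ours, at B3LYP-D3(BJ)/def2-SVP on the data set's geometries.

B: Which member, then?

A: On the two barriers: the blind forecast that the amino member would have the lower barrier holds: the barrier in electronic energy at B3LYP-D3/TZVP in the gas phase (above the reactant as the data set optimised it on its own) for the amino member, 48.5 kcal/mol, is lower than that for the aminomethyl member, 56.3 kcal/mol.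

B: And the size of the gap?

A: The calculation gives this difference: the barrier in electronic energy at B3LYP-D3/TZVP in the gas phase (above the reactant as the data set optimised it on its own) of the aminomethyl member lies 7.8 kcal/mol above that of the amino member. On the gap: the blind forecast of 5.0 kcal/mol for the gap by which the amino member would lie below the other, both barriers taken in electronic energy at B3LYP-D3/TZVP in the gas phase (above the reactant as the data set optimised it on its own), came out 2.8 kcal/mol too small.

B: Now the saddle points. How do you count how far a bond has come?

A: By bond orders: bond orders are Wiberg bond orders in the IAO basis, at B3LYP-D3(BJ)/def2-SVP on the data set's geometries. The group stands on C7. The bond to ask about next is C7-H7, and the calculation finds that the share of its change in bond order that C7-H7 has made at the transition state of the amino member, 62%, and that at the transition state of the aminomethyl member, 65%, are about the same.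

B: And where H7 is received, at C1?

A: There the share of its change in bond order that C1-H7 has made at the transition state of the amino member, 48%, is smaller than that at the transition state of the aminomethyl member, 55%.

B: The proton side?

A: For the bond to O2, the share of its change in bond order that O2-H4 has made at the transition state of the aminomethyl member, 30%, is larger than that at the transition state of the amino member, 14%. Within each member the calculation finds that C7-H7 is further along than O4-H4 at the transition state of the amino member, and C7-H7 is further along than O4-H4 at the transition state of the aminomethyl member.

B: How evenly do the four bonds change?

A: By the calculation, the synchronicity at the transition state of the amino member, 0.61, is smaller than that at the transition state of the aminomethyl member, 0.78. Averaged over the four, the mean share of their change in bond order that the four forming and breaking bonds have made at the transition state of the amino member, 35%, is smaller than that at the transition state of the aminomethyl member, 45%.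

B: And the position of each saddle point?

A: The calculation finds that the transition state of the amino member is early, and the transition state of the aminomethyl member is central.

B: What of the product side?

A: By the calculation, the reaction energy in electronic energy at B3LYP-D3/TZVP in the gas phase (between the molecules of the two sides, each as the data set optimised it on its own) for the amino member, -20.1 kcal/mol, is lower than that for the aminomethyl member, -4.0 kcal/mol.

B: How does the share that O4-H4 has made go with the barrier in this pair?

A: In this pair the lower barrier in electronic energy at B3LYP-D3/TZVP in the gas phase goes with the smaller share of its change in bond order that O4-H4 has made at the transition state.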